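`C=C[C:9](C(=O)OC)=[N+:8]=[N-:3].FC(F)(F)[C:1]#[CH:2]`

The bonds to be made are C9-C2 and N3-C1, and the reaction as drawn places them: `C=C[C:9](C(=O)OC)=[N+:8]=[N-:3].FC(F)(F)[C:1]#[CH:2]>>C=C[C@@:9]1(C(=O)OC)[N:8]=[N:3][C:1](C(F)(F)F)=[CH:2]1`. The step drawn here, read from left to right, is a 1,3-dipolar cycloaddition of a diazo compound to an alkyne.

The diazo compound is a methyl ester whose alpha carbon, C9, carries three groups: the ester group, a vinyl group and the diazo unit. That unit is drawn with the double bonds C9-N8 and N8-N3, a formal positive charge on N8 and a formal negative charge on N3. C9 bears no hydrogen. The chain C9, N8, N3 is the three-atom partner, and its two ends, C9 and N3, are the atoms that take up new bonds. The alkyne holds the triple bond C1-C2. C1 carries the trifluoromethyl group, and C2 is the terminal carbon, with one hydrogen atom.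

C9 bonds to C2, the carbon bearing the hydrogen, and N3 bonds to C1, the carbon bearing the trifluoromethyl group. The drawing marks no bond as broken outright. C9-N8 drops to a single bond. C2-C1 drops to a double bond. The vinyl group and the ester group take no part in these changes and appear in the product as they stand in the diazo compound, both still on C9.

What is new in the product is a five-membered ring of three carbon atoms and two nitrogen atoms, drawn free of formal charges. C9 is now a ring carbon with four single bonds to four different groups, and it is drawn with one configuration. C2 keeps its hydrogen, and C1 keeps its trifluoromethyl group, now beside N3.

In this class two molecules meet at the saddle point; level, geometries and harmonic frequencies: B3LYP-D3(BJ)/def2-SVP, gas phase; both barriers count from the separated molecules. The energy that vibrations keep at absolute zero, the zero-point energy, differs between starting point and saddle point: that difference is added. A correction of +0.6 kcal/mol leads from 12.4 kcal/mol in electronic energy to 13.0 kcal/mol with zero-point energy. In the 227 reactions counted for this class the median correction is +0.8 kcal/mol, four in five from +0.5 kcal/mol to +1.2 kcal/mol. Adding 0.8 kcal/mol to the electronic barrier of each of these reactions gave the one with zero-point energy to within 0.4 kcal/mol in at least four cases in five: the margin to keep. Here: 13.2 kcal/mol by the sum, 13.0 kcal/mol by the calculation: 0.2 kcal/mol apart, inside the margin.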